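Look first at the reaction as drawn for the difluoromethyl member: `Cl[C:2]1=[CH:6][CH:1]=[CH:5]C1.FC(F)[CH:4]=[O:9]>>FC(F)[C@@H:4]1[C@@:2]2(Cl)C[C@H:5]([CH:1]=[CH:6]2)[O:9]1`. C2 carries the chlorine, C5 carries only a hydrogen, and the ring methylene links these two carbons. C4 is the aldehyde carbon, O9 is its oxygen, and the group that varies sits directly on C4. What stays the same? The diene `Cl[C:2]1=[CH:6][CH:1]=[CH:5]C1` is common to all four members. Two bonds form, C2-C4 and C5-O9, and the reacting atoms make a ring of six at the transition state. In the drawing C4-O9 drops to a single bond, C2-C6 and C1-C5 drop to single bonds, and C6-C1 rises to a double bond.

What changes, then? Only the aldehyde: `[O:9]=[CH:4]C(F)F`, `[O:9]=[CH:4]c1ncco1`, `[O:9]=[CH:4]C1OCCO1` and `CCC[CH:4]=[O:9]`. In each of them the atom attached to C4 is a carbon. In the difluoromethyl group that carbon bears two fluorines, in the oxazol-2-yl group an oxygen and a nitrogen, and in the 1,3-dioxolan-2-yl group two oxygens. In the propyl group it bears only carbon and hydrogen. The oxazol-2-yl and 1,3-dioxolan-2-yl groups are both five-membered rings.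

What would you predict from these drawings alone? The forecaster reasoned that a carbonyl group would be a poor dienophile unless its unoccupied orbital were brought down in energy. It argued that whatever makes the aldehyde carbon poorer in electrons should lower the barrier. The forecaster thought that the difluoromethyl group would be the strongest acceptor and would give the lowest barrier. The forecaster expected that the oxazol-2-yl group would come second, with its conjugation to the carbonyl costing it some advantage. The 1,3-dioxolan-2-yl group should withdraw only weakly and would take third place. The propyl group should push electrons in and would have the highest barrier.

How high are the barriers? Fix the convention now: unless the sentence names something else, read every energy as electronic energy at ωB97M-V/def2-TZVP on geometries from B3LYP-D3(BJ)/def2-SVP in the gas phase and every barrier as measured from the separated molecules. The blind forecast that the barriers would rise in the order the difluoromethyl member, the oxazol-2-yl member, the 1,3-dioxolan-2-yl member and the propyl member does not hold: in rising order of the barrier in electronic energy above the separated molecules at ωB97M-V/def2-TZVP//B3LYP-D3(BJ)/def2-SVP in the gas phase: the 1,3-dioxolan-2-yl member, 13.3 kcal/mol; the difluoromethyl member, 14.9 kcal/mol; the oxazol-2-yl member, 17.4 kcal/mol; the propyl member, 20.8 kcal/mol. The calculation leaves a range of 7.5 kcal/mol between the lowest and the highest value of the barrier in electronic energy above the separated molecules at ωB97M-V/def2-TZVP//B3LYP-D3(BJ)/def2-SVP in the gas phase in the series.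

Start with the energy of the whole reaction. In rising order of the reaction energy in electronic energy between the separate, relaxed molecules of the two sides at ωB97M-V/def2-TZVP//B3LYP-D3(BJ)/def2-SVP in the gas phase: the difluoromethyl member, -17.3 kcal/mol, and the 1,3-dioxolan-2-yl member, -17.0 kcal/mol, about the same; the oxazol-2-yl member, -12.4 kcal/mol, and the propyl member, -12.3 kcal/mol, about the same. Does the reaction energy go along with the barrier here?

Among the four members, in every pair that differs in both, the lower barrier in electronic energy above the separated molecules at ωB97M-V/def2-TZVP//B3LYP-D3(BJ)/def2-SVP in the gas phase goes with the lower reaction energy between the separate, relaxed molecules of the two sides; in two further pairs the barrier differs though the reaction energy does not.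

Now the two bonds that form, at the transition state. In rising order of the length of C2-C4 at the transition state: the 1,3-dioxolan-2-yl member, 1.94 Å; the difluoromethyl member, 1.99 Å, and the propyl member, 1.99 Å, about the same; the oxazol-2-yl member, 2.05 Å. And the C2-C4 distance, how does it go with the barrier?

Among the four members, in four of the five pairs that differ in both, the lower barrier in electronic energy above the separated molecules at ωB97M-V/def2-TZVP//B3LYP-D3(BJ)/def2-SVP in the gas phase goes with the shorter C2-C4 distance at the transition state, in the other one with the longer; in one further pair the barrier differs though that distance does not.

Next comes the other forming bond. In rising order of the length of C5-O9 at the transition state: the oxazol-2-yl member, 1.93 Å; the propyl member, 2.04 Å; the difluoromethyl member, 2.08 Å; the 1,3-dioxolan-2-yl member, 2.15 Å. And the C5-O9 distance, how does it go with the barrier?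

Among the four members, in five of the six pairs that differ in both, the lower barrier in electronic energy above the separated molecules at ωB97M-V/def2-TZVP//B3LYP-D3(BJ)/def2-SVP in the gas phase goes with the longer C5-O9 distance at the transition state, in the other one with the shorter.

Now turn from distances to bond orders. The bond orders are of Wiberg's kind, in the IAO basis, at B3LYP-D3(BJ)/def2-SVP. The transition state is central in all four members. Take the members in turn. The two forming bonds have made 43% of their change in bond order on average at the transition state of the difluoromethyl member, and the two forming bonds have made 48% of their change in bond order on average at the transition state of the oxazol-2-yl member. The two forming bonds have made 42% of their change in bond order on average at the transition state of the 1,3-dioxolan-2-yl member, and the two forming bonds have made 45% of their change in bond order on average at the transition state of the propyl member.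

How evenly do the two new bonds grow? In rising order of the synchronicity at the transition state: the 1,3-dioxolan-2-yl member, 0.76; the difluoromethyl member, 0.83, and the propyl member, 0.86, about the same; the oxazol-2-yl member, 0.98. Two members have a fact of their own to add: at the transition state of the 1,3-dioxolan-2-yl member, C5-O9 is less advanced than C2-C4, and C2-C4 and C5-O9 are about equally far along at the transition state of the oxazol-2-yl member.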